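`C[CH:8]=[N+:6]=[N-:5].CC[CH:7]=[S:2]`

Let us begin with the ring of atoms in which the bonds change, the ring that the reacting atoms form at the saddle point: C8, N6, N5, C7 and S2, five atoms in all. Where do these atoms come from? Here is the reaction as drawn: `C[CH:8]=[N+:6]=[N-:5].CC[CH:7]=[S:2]>>CC[C@@H:7]1[N:5]=[N:6][C@@H:8](C)[S:2]1`. As drawn, from left to right, this step is a 1,3-dipolar cycloaddition of a diazo compound to a thiocarbonyl group.

Take the molecule on the left, `C[CH:8]=[N+:6]=[N-:5]`. Its chain of reacting atoms runs from C8 through N6 to N5. N6 carries the formal positive charge and N5 the formal negative charge. C8 bears a methyl group and one hydrogen.

And the other molecule? It is `CC[CH:7]=[S:2]`, in which C7 is joined to S2 by a double bond. C7 bears an ethyl group and one hydrogen, and S2 is joined to C7 alone.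

Which bonds have to change? Compare the two sides atom by atom. C8 ends up joined to S2, so C8-S2 forms. N5 ends up joined to C7, so N5-C7 is the other new bond. Mind the pairing: the carbon of the diazo compound goes to the sulfur, and the end nitrogen goes to the carbon of the thiocarbonyl group. C8-N6 drops to a single bond, and S2-C7 drops to a single bond. N6-N5 is drawn as a double bond on each side of the arrow, while the formal charges on N5 and N6 are gone on the right.

What do you get? The product is `CC[C@@H:7]1[N:5]=[N:6][C@@H:8](C)[S:2]1`, a five-membered ring in which S2 stands between C7 and C8, and N5 and N6 stand side by side on the opposite edge. No atom is lost: the ethyl group stays on C7 and the methyl group stays on C8, each beside its hydrogen. The drawing gives C7 and C8 each a defined configuration.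

Now the question for this step: how far along its path does the saddle point lie?

Energies are electronic, at B3LYP-D3(BJ)/def2-SVP in the gas phase, counted from the complex of the two partners; how far a bond has come means the share made of its change in Wiberg bond order between the path's two ends. The step has a barrier of 4.3 kcal/mol and a reaction energy of -28.6 kcal/mol. At the saddle point C8-S2 measures 2.50 Å (bond order 0.30) and N5-C7 measures 2.28 Å (bond order 0.30). 27%: so far, on the mean, the two forming bonds have come at the saddle point; over 49 steps of the class, computed alike, the median is 31%, and the middle eight tenths run from 27% to 37%: this step lies at the lower edge of that span, within a point of its end. Up to a reaction energy of -23.1 kcal/mol, their median, these steps make up the more downhill half, with saddle points at a median of 28%; the other half at 36%: in this class the bonds have come less far at the saddle points of the more downhill steps; this step is of the more downhill half. Three classes, computed alike and ordered by their median reaction energies, each with that median and, behind it, the median of how far the bonds have come at its saddle points: a 1,3-dipolar cycloaddition of an azomethine imine to an alkene, 126 steps: -37.4 kcal/mol, 31%; this step's class, 49 steps: -23.1 kcal/mol, 31%; a loss of dihydrogen from a cyclohexa-1,4-diene to an arene, 83 steps: -2.6 kcal/mol, 48%. Within 6 points of the median of this step's class: there lie eight of ten or more of its steps, and so much a next step of the class has to allow for; less far the more downhill that next step is. For steps of this kind the more reliable ωB97M-V/def2-TZVP puts the reaction energy about 8 kcal/mol lower than B3LYP-D3(BJ)/def2-SVP does, which would make it about -37 kcal/mol for this step. At ωB97M-V/def2-TZVP the median reaction energy for this step's class would be about -31 kcal/mol in place of -23.1 kcal/mol.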